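`C=[C:3](C)[NH2:4].N[CH:2]=[CH2:9]`

I start with the bonds. C3-C9 forms. N4-C2 forms. C3-N4 breaks. C2-C9 drops to a single bond. I write the whole change out as `C=[C:3](C)[NH2:4].N[CH:2]=[CH2:9]>>C=[C:3](C)[CH2:9][CH:2](N)[NH2:4]`.

Now the molecules. In `C=[C:3](C)[NH2:4]` the amino nitrogen N4 sits on C3, and C3 also carries a methyl group and a methylene end. In `N[CH:2]=[CH2:9]` C2 bears an amino group of its own and is doubly bonded to C9. In `C=[C:3](C)[CH2:9][CH:2](N)[NH2:4]` C9 stands between C3 and C2, and C2 carries two amino groups. So the amino group N4 leaves C3 for C2, and C9 takes its place on C3.

What does the saddle point look like? The reacting atoms C3, N4, C2 and C9 form a ring of four atoms there.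

Now I need energies, and a convention comes with them. I fix it once: the level is B3LYP-D3(BJ)/def2-SVP in the gas phase and the energies are given in electronic energy, unless something else is named; a barrier is counted from the separated molecules. The saddle point and the minima on both sides were optimised at that level. Any other level is a single point on those structures.

My questions are plain. How does the barrier differ once the dispersion term is left out? What does the other level do to it? How high is the barrier at each of the three?

I take the dispersion term to begin with: at B3LYP-D3(BJ)/def2-SVP, in electronic energy, the D3(BJ) dispersion term lowers the barrier, counted from the separated molecules, by 6.0 kcal/mol.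

Then I turn to the remaining level: set against B3LYP-D3(BJ)/def2-SVP, ωB97M-V/def2-TZVP//B3LYP-D3(BJ)/def2-SVP raises the barrier, counted from the separated molecules, by 2.8 kcal/mol, both in electronic energy in the gas phase.

That leaves the barriers themselves, which I set side by side: with the saddle point and the minima on both sides kept as optimised at B3LYP-D3(BJ)/def2-SVP, the barrier in electronic energy above the separated molecules in the gas phase comes to 58.7 kcal/mol at B3LYP-D3(BJ)/def2-SVP, 64.7 kcal/mol at B3LYP/def2-SVP and 61.5 kcal/mol at ωB97M-V/def2-TZVP.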